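The two reactions differ in one group: the aryl ring on the cationic carbon is 3-methoxyphenyl in one member and 4-fluorophenyl in the other. Drawn with labels on the reacting atoms, the two steps are `COc1cccc([C+]([CH:9]=[CH2:1])[CH:7]=[CH2:4])c1>>COc1cccc(C2=[CH:7][CH2:4][CH2:1][CH+:9]2)c1` and `Fc1ccc([C+]([CH:9]=[CH2:1])[CH:7]=[CH2:4])cc1>>Fc1ccc(C2=[CH:7][CH2:4][CH2:1][CH+:9]2)cc1`. Everything outside the aryl ring is identical. Two double bonds flank the cationic carbon, one running through C9 to the methylene end C1, the other through C7 to the methylene end C4. In each member C1-C4 forms, C1-C9 drops to a single bond, C7-C4 drops to a single bond and the bond between C7 and the carbon that bears the aryl ring rises to a double bond. The formal positive charge moves from the carbon that bears the aryl ring to C9. Each product holds a five-membered carbocycle with the aryl ring on one of its carbons.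

The group that was changed therefore stands on neither end of the new bond. It sits on the carbon flanked by C7 and C9, and the methoxy and fluoro substituents are further out still, on the aryl ring. Does a change at this position reach the barrier? Does it reach the new bond at the transition state, or the charges on the two carbons that join? And does it alter the energy of the step as a whole?

What follows is electronic energy at ωB97M-V/def2-TZVP on geometries from B3LYP-D3(BJ)/def2-SVP in the gas phase, with each barrier counted from the reactant at its lowest located minimum, wherever nothing else is named. For the ring closure, from the 4-fluorophenyl member to the 3-methoxyphenyl member the barrier in electronic energy above the reactant at its lowest located minimum at ωB97M-V/def2-TZVP//B3LYP-D3(BJ)/def2-SVP in the gas phase goes down by 1.2 kcal/mol, from 12.4 kcal/mol to 11.2 kcal/mol.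

The structures offer one new bond to examine, C1-C4. How far has it come at the transition state, and what charge do its two carbons carry there? Here charges are IAO charges and bond orders are Wiberg bond orders in the IAO basis, at B3LYP-D3(BJ)/def2-SVP. In the calculation, the two members are about the same in the share of its change in bond order that C1-C4 has made, the charge on C1 and the charge on C4, all at the transition state. As for the place of the saddle point along the path, the transition state is central in both members.

The step ends at the ring-closed cation with its charge drawn on C9, and the reaction energy in electronic energy between the reactant and the product, each at its lowest located minimum at ωB97M-V/def2-TZVP//B3LYP-D3(BJ)/def2-SVP in the gas phase for the 3-methoxyphenyl member, -14.0 kcal/mol, is lower than that for the 4-fluorophenyl member, -12.3 kcal/mol.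

The same reactants and saddle points can also be read on the energies of the geometry optimisation itself, where the barrier in electronic energy above the reactant at its lowest located minimum at B3LYP-D3(BJ)/def2-SVP in the gas phase for the 4-fluorophenyl member, 14.9 kcal/mol, and that for the 3-methoxyphenyl member, 14.0 kcal/mol, are about the same.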